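What sits on the reacting atoms? The step as drawn is `C[C@@:7](c1c(F)c(F)c(F)c(F)c1F)([CH2:1][CH:6]=[CH2:4])[CH:8]=[CH2:3]>>C/[C:7](c1c(F)c(F)c(F)c(F)c1F)=[CH:8]\[CH2:3][CH2:4][CH:6]=[CH2:1]`. C7 bears a methyl group and a pentafluorophenyl group besides C1 and C8. C1 is a methylene next to C6, C6 and C8 are alkene carbons with one hydrogen each, and C3 and C4 are methylene ends.

Which bonds have to change? C4-C3 forms and C1-C7 breaks. C6-C1 rises to a double bond and C7-C8 rises to a double bond, while C4-C6 drops to a single bond and C8-C3 drops to a single bond. The step drawn here, read from left to right, is a Cope rearrangement. At the transition state the reacting atoms form a ring of six atoms, laid out as a boat.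

What height should one look for? From the structures one would expect the substituents on C7 to lower the barrier below that of the unsubstituted diene. The forecaster reasoned that the pentafluorophenyl and methyl groups would ease the lengthening of C1-C7. The forecaster reasoned that the boat would pay a penalty against the chair from eclipsing. The forecaster argued that a new trisubstituted double bond conjugated with the ring would make the step exergonic.

The terms of every figure need fixing: unless something else is named, barriers are counted from the reactant at its lowest located minimum and given in electronic energy, in the gas phase, at ωB97M-V/def2-TZVP//B3LYP-D3(BJ)/def2-SVP. How high, then, is the saddle point? The calculation finds a 43.0 kcal/mol barrier above the reactant at its lowest located minimum, in electronic energy at ωB97M-V/def2-TZVP//B3LYP-D3(BJ)/def2-SVP in the gas phase. On that height: the blind forecast of 35.0 kcal/mol for the barrier in electronic energy above the reactant at its lowest located minimum at ωB97M-V/def2-TZVP//B3LYP-D3(BJ)/def2-SVP in the gas phase came out 8.0 kcal/mol too low.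

Is that the only figure to quote? Zero-point energy gives a 41.8 kcal/mol barrier above the reactant at its lowest located minimum, in electronic energy with zero-point energy at ωB97M-V/def2-TZVP//B3LYP-D3(BJ)/def2-SVP in the gas phase. The enthalpy of activation is the difference in enthalpy between the saddle point and the reactant, which adds thermal energy to the electronic and zero-point terms. Its value here is a 41.4 kcal/mol barrier above the reactant at its lowest located minimum, in enthalpy at ωB97M-V/def2-TZVP//B3LYP-D3(BJ)/def2-SVP in the gas phase. What of free energy? The harmonic treatment yields a 42.9 kcal/mol barrier above the reactant at its lowest located minimum, in free energy (harmonic, 1 atm) at ωB97M-V/def2-TZVP//B3LYP-D3(BJ)/def2-SVP in the gas phase. The treatment of low modes yields a 42.4 kcal/mol barrier above the reactant at its lowest located minimum, in free energy (low modes after Grimme, 1 atm) at ωB97M-V/def2-TZVP//B3LYP-D3(BJ)/def2-SVP in the gas phase. And the standard state? The harmonic figure becomes a 42.9 kcal/mol barrier above the reactant at its lowest located minimum, in free energy (harmonic, 1 M) at ωB97M-V/def2-TZVP//B3LYP-D3(BJ)/def2-SVP in the gas phase, and the low-mode figure becomes a 42.4 kcal/mol barrier above the reactant at its lowest located minimum, in free energy (low modes after Grimme, 1 M) at ωB97M-V/def2-TZVP//B3LYP-D3(BJ)/def2-SVP in the gas phase.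

A sceptic next asks what the method contributes, with the structures held fixed. On the geometries optimised at B3LYP-D3(BJ)/def2-SVP, the saddle point's and those of the minima on both sides, the barrier in electronic energy above the reactant at its lowest located minimum in the gas phase comes to 33.4 kcal/mol at B3LYP-D3(BJ)/def2-SVP, 32.4 kcal/mol at B3LYP-D3(BJ)/def2-TZVP, 40.2 kcal/mol at M06-2X/6-311+G(d,p) and 43.0 kcal/mol at ωB97M-V/def2-TZVP. Measured against the level of the geometries, the first comparison is plain. In electronic energy in the gas phase, the change from B3LYP-D3(BJ)/def2-SVP to B3LYP-D3(BJ)/def2-TZVP//B3LYP-D3(BJ)/def2-SVP moves the barrier, counted from the reactant at its lowest located minimum, by 1.0 kcal/mol: the two values count as about the same. The second comparison stands beside it. In electronic energy in the gas phase, the change from B3LYP-D3(BJ)/def2-SVP to M06-2X/6-311+G(d,p)//B3LYP-D3(BJ)/def2-SVP raises the barrier, counted from the reactant at its lowest located minimum, by 6.8 kcal/mol.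

What does a surrounding continuum do to the barrier? Going from the gas phase to a conductor-like polarizable continuum model of acetonitrile at B3LYP-D3(BJ)/def2-SVP, in electronic energy, moves the barrier, counted from the reactant at its lowest located minimum, by 0.1 kcal/mol: the two values count as about the same, and going from the gas phase to the SMD (solvation model based on density) continuum model of acetonitrile at B3LYP-D3(BJ)/def2-SVP, in electronic energy, moves the barrier, counted from the reactant at its lowest located minimum, by 0.2 kcal/mol: the two values count as about the same. The other medium remains to be checked. Going from the gas phase to a conductor-like polarizable continuum model of toluene at B3LYP-D3(BJ)/def2-SVP, in electronic energy, moves the barrier, counted from the reactant at its lowest located minimum, by 0.1 kcal/mol: the two values count as about the same, and going from the gas phase to the SMD (solvation model based on density) continuum model of toluene at B3LYP-D3(BJ)/def2-SVP, in electronic energy, moves the barrier, counted from the reactant at its lowest located minimum, by 0.4 kcal/mol: the two values count as about the same.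

Where does the step lead? The first account shows a reaction energy that comes to -9.3 kcal/mol between the minima at the two ends of the path, in electronic energy at B3LYP-D3(BJ)/def2-SVP in the gas phase. The second shows a reaction energy that comes to -7.8 kcal/mol between the minima at the two ends of the path, in electronic energy at ωB97M-V/def2-TZVP//B3LYP-D3(BJ)/def2-SVP in the gas phase. The third shows a reaction energy that comes to -6.8 kcal/mol between the reactant and the product, each at its lowest located minimum, in electronic energy at ωB97M-V/def2-TZVP//B3LYP-D3(BJ)/def2-SVP in the gas phase. The blind forecast of -12.0 kcal/mol for the reaction energy in electronic energy between the reactant and the product, each at its lowest located minimum at ωB97M-V/def2-TZVP//B3LYP-D3(BJ)/def2-SVP in the gas phase came out 5.2 kcal/mol too low.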